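What could the forecaster see, and what not? It had the two structures and the list of bonds that change, and none of the numbers of the calculation. The step as drawn is `C[CH2:6]C[C:3](N)=[O:2]>>C[C@H:6]1C[C@@:3]1(N)[OH:2]`. On the left, C3 carries O2 and an amino group, and a methylene links it to C6, which carries a methyl group and H6. On the right, C3, the methylene and C6 form a three-membered ring, and C3 carries the amino group and a hydroxyl group. C6-C3 forms, C6-H6 breaks, O2-H6 forms, and C3-O2 drops to a single bond.

The forecaster reasoned that H6 would have to cross a tight four-centre arrangement of C6, H6, O2 and C3 while C6 and C3 came to bonding distance. It expected the angles at the moving hydrogen to lie far from linear. The forecaster argued that the product would give up the strong carbonyl double bond and would take on a three-membered ring. It reasoned that the amino group would stabilise the carbonyl of the reactant more than the tetrahedral carbon of the product. From this the forecaster concluded that the step would be strongly uphill. The forecaster inferred that such a step should have a late transition state close to the ring product, with the new carbon-carbon bond already fairly short and the breaking carbon-hydrogen bond well stretched. It expected a barrier in the range of uncatalysed hydrogen shifts coupled with ring closure. It guessed one figure for that barrier and one distance each for C6-C3 and C6-H6.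

What has to be known to test any of this? A saddle point comes before everything else, and the calculation locates one with a single imaginary frequency of 451i cm-1. Which atoms carry that motion? C6-H6 makes up 91% of the stretching of the three forming and breaking bonds in the imaginary mode. C6-C3 makes up 4% of the stretching of the three forming and breaking bonds in the imaginary mode, and O2-H6 makes up 4% of the stretching of the three forming and breaking bonds in the imaginary mode.

How close have the two ring carbons come? The closed ring has C6-C3 at 1.51 Å at the product end of the path, and the optimised saddle structure has C6-C3 at 2.22 Å at the transition state. The forecast of 2.05 Å for C6-C3 was 0.17 Å too short.

And how far has H6 travelled from its carbon? That bond starts from C6-H6 at 1.10 Å at the reactant end of the path and stands at C6-H6 at 2.11 Å at the transition state. The forecast of 1.40 Å for C6-H6 was 0.71 Å too short. The new bond to O2 comes with O2-H6 at 1.00 Å, beside O2-H6 at 0.97 Å at the product end of the path.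

How much bonding do those distances carry? To read that, charges are IAO charges and bond orders are Wiberg bond orders in the IAO basis, at B3LYP-D3(BJ)/def2-SVP. The bond order of C6-C3 at the transition state, 0.27, is smaller than that of O2-H6, 0.70. The calculation also has a C6-H6 bond order of 0.12 at the transition state and a C3-O2 bond order of 1.17.

How far has each bond travelled on its way? C6-C3 has made 29% of its change in bond order. C6-H6 has made 87% of its change in bond order, and O2-H6 has made 82% of its change in bond order. On average the three forming and breaking bonds stand at 66% of their change in bond order. The blind forecast that the transition state would be late holds: the transition state is late. Turning to the sequence, along the path C6-H6 changes before C6-C3, and along the path C6-H6 and O2-H6 change together. Along the path the bonds change in one stage.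

What do the charges do on the moving hydrogen and on the carbon it leaves? For the hydrogen, the calculation sets 0.14 e on H6 at the reactant end of the path beside 0.35 e on H6 at the transition state. For the carbon, the pair is -0.22 e on C6 at the reactant end of the path and -0.47 e on C6 at the transition state.

What remains is the cost. What follows is electronic energy at ωB97M-V/def2-TZVP on geometries from B3LYP-D3(BJ)/def2-SVP in the gas phase wherever nothing else is named, with each barrier counted from the minimum at the reactant end of the path. The step as a whole carries a reaction energy in electronic energy between the minima at the two ends of the path at ωB97M-V/def2-TZVP//B3LYP-D3(BJ)/def2-SVP in the gas phase that comes to 35.9 kcal/mol. And how high is the climb to the saddle? On the geometries optimised at B3LYP-D3(BJ)/def2-SVP, the saddle point's and those of the minima on both sides, the barrier in electronic energy above the minimum at the reactant end of the path in the gas phase comes to 83.4 kcal/mol at B3LYP-D3(BJ)/def2-SVP, 84.8 kcal/mol at M06-2X/def2-TZVP and 84.4 kcal/mol at ωB97M-V/def2-TZVP. The blind forecast of 68.0 kcal/mol for the barrier in electronic energy above the minimum at the reactant end of the path at ωB97M-V/def2-TZVP//B3LYP-D3(BJ)/def2-SVP in the gas phase was 16.4 kcal/mol too low.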